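Start with the drawing, and ask what sits on the reacting atoms: `COC(=O)[N-:7][N+:8](C)=[CH2:3].CC(=O)[C:2](C)=[CH2:9]>>COC(=O)[N:7]1[N:8](C)[CH2:3][CH2:9][C@:2]1(C)C(C)=O`. C2 bears a methyl group and an acetyl group, and its double bond runs to C9, a bare methylene end. C3 is a methylene end as well, double-bonded to N8, which carries a methyl group and the formal positive charge. N7, next to it, carries the formal negative charge and a methoxycarbonyl group. As drawn, from left to right, this step is a 1,3-dipolar cycloaddition of an azomethine imine to an alkene. Partner A is `[CH2:3]=[N+:8](C)[N-:7]C(=O)OC`, which bears C3, N7 and N8, and partner B is `[CH2:9]=[C:2](C)C(C)=O`, which bears C2 and C9.

Which bonds have to change? Two bonds form, C3-C9 and N7-C2. C3-N8 and C9-C2 each drop to a single bond. The product is drawn with a five-membered ring.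

What would one expect from these structures alone? The forecaster reasoned that the acetyl group pulled density from the double bond and made C9 the electrophilic carbon. The forecaster judged that C2 was shielded by its two substituents and less electrophilic. The forecaster thought that the group on N7 tempered the nucleophilicity of that nitrogen. C3-C9 should therefore be further along than N7-C2 at the saddle point. C3-C9 should also be the shorter of the two there, and N7-C2 should lag behind it. The forecaster inferred a barrier from the pairing of an activated alkene with a stabilized dipole.

None of that is a measurement of anything, so the geometry comes next: how long are the two forming bonds? The optimised structure has 2.16 Å for C3-C9 and 2.42 Å for N7-C2 at the transition state. The forecast of 2.15 Å for C3-C9 proved 0.01 Å too short, which counts as a hit. For the other bond, the forecast of 2.50 Å for N7-C2 proved 0.08 Å too long, which counts as a hit. What are these lengths to be compared with? The finished ring has C3-C9 measuring 1.54 Å at the product end of the path and N7-C2 measuring 1.49 Å.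

How far has each bond come? A bond-order count needs a definition: the charges are IAO charges and the bond orders are of Wiberg's kind, in the IAO basis, at B3LYP-D3(BJ)/def2-SVP. C3-C9 stands at 37% of its change in bond order at the transition state, and N7-C2 stands at 18% of its change in bond order. Which of the two moves sooner along the path? Along the path C3-C9 changes before N7-C2. The blind forecast that C3-C9 would be further along than N7-C2 at the transition state holds: at the transition state, N7-C2 is less advanced than C3-C9. And is there any stop on the way, and where does the saddle point lie? The path has a single stage, and the saddle point is early.

What does the motion across the saddle point look like? The mode has a single imaginary frequency of 280i cm-1, and C3-C9 makes up 86% of the stretching of the two forming bonds in the imaginary mode. Which partner gives up charge on the way there? Partner A has given up 0.05 e of charge at the transition state, and partner B has taken up 0.05 e of charge at the transition state.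

How high is the climb? One convention has to be fixed beforehand: unless something else is named, an energy here is an electronic energy at ωB97M-V/def2-TZVP on geometries from B3LYP-D3(BJ)/def2-SVP in the gas phase and a barrier is counted from the separated molecules. The calculation arrives at a barrier of 2.2 kcal/mol above the separated molecules, in electronic energy at ωB97M-V/def2-TZVP//B3LYP-D3(BJ)/def2-SVP in the gas phase. The blind forecast of 11.0 kcal/mol for the barrier in electronic energy above the separated molecules at ωB97M-V/def2-TZVP//B3LYP-D3(BJ)/def2-SVP in the gas phase proved 8.8 kcal/mol too high.

What does it cost to bend each partner into shape? The electronic distortion energy of partner A at B3LYP-D3(BJ)/def2-SVP in the gas phase, 12.7 kcal/mol, is larger than that of partner B, 7.3 kcal/mol. Against that cost stands an electronic interaction energy of -25.5 kcal/mol between the two distorted partners at the transition state at B3LYP-D3(BJ)/def2-SVP in the gas phase.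

Where does the step end? It ends with a reaction energy that comes to -51.6 kcal/mol between the separate, relaxed molecules of the two sides, in electronic energy at ωB97M-V/def2-TZVP//B3LYP-D3(BJ)/def2-SVP in the gas phase.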